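In `Fc1cccc([N:5]=[N+:1]=[N-:3])c1.CC(=O)[C:7](C)=[CH2:4]>>CC(=O)[C@:7]1(C)[N:5](c2cccc(F)c2)[N:1]=[N:3][CH2:4]1`, N5 carries a fluorophenyl ring with the fluorine meta to it, N1 sits between N5 and N3, and N3 is the open end of the chain. On the other partner, C7 carries a methyl group and an acetyl group, and C4 is a plain methylene end.

The step drawn here, read from left to right, is a 1,3-dipolar cycloaddition of an azide to an alkene.

Two bonds form in the same step, N5-C7 and N3-C4. N5-N1 and C7-C4 each drop to a single bond. The drawn product ring has five atoms: N5, N1, N3, C4 and C7.

The forecaster reasoned that the acetyl group would lower the alkene's empty orbital and help N3 engage C4. It expected the meta fluorine to blunt the azide's nucleophilicity. The forecaster judged that the methyl group on C7 would raise the barrier by making that carbon quaternary. The forecaster reasoned that two pi bonds become two sigma bonds and a ring forms, so the step should release energy. It expected the lost conjugation between alkene and carbonyl to temper that release, and it expected the quaternary centre to do the same.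

Now for the height of the climb. For what comes next, unless the sentence names something else, read every energy as electronic energy at ωB97M-V/def2-TZVP on geometries from B3LYP-D3(BJ)/def2-SVP in the gas phase and every barrier as measured from the separated molecules. The calculation gives a 16.4 kcal/mol barrier at ωB97M-V/def2-TZVP//B3LYP-D3(BJ)/def2-SVP in the gas phase, in electronic energy, above the separated molecules. The blind forecast of 20.5 kcal/mol for the barrier in electronic energy above the separated molecules at ωB97M-V/def2-TZVP//B3LYP-D3(BJ)/def2-SVP in the gas phase came out 4.1 kcal/mol too high.

Zero-point energy is the vibrational energy a molecule keeps even at absolute zero. Adding it gives a 17.4 kcal/mol barrier at ωB97M-V/def2-TZVP//B3LYP-D3(BJ)/def2-SVP in the gas phase, in electronic energy with zero-point energy, above the separated molecules. Enthalpy brings a 17.0 kcal/mol barrier at ωB97M-V/def2-TZVP//B3LYP-D3(BJ)/def2-SVP in the gas phase, in enthalpy, above the separated molecules. Next comes a 30.4 kcal/mol barrier at ωB97M-V/def2-TZVP//B3LYP-D3(BJ)/def2-SVP in the gas phase, in free energy (harmonic, 1 atm), above the separated molecules. Treating the low modes separately gives a 31.3 kcal/mol barrier at ωB97M-V/def2-TZVP//B3LYP-D3(BJ)/def2-SVP in the gas phase, in free energy (low modes after Grimme, 1 atm), above the separated molecules. With the standard state changed, the harmonic treatment gives a 28.6 kcal/mol barrier at ωB97M-V/def2-TZVP//B3LYP-D3(BJ)/def2-SVP in the gas phase, in free energy (harmonic, 1 M), above the separated molecules. The low-mode treatment on that standard state gives a 29.4 kcal/mol barrier at ωB97M-V/def2-TZVP//B3LYP-D3(BJ)/def2-SVP in the gas phase, in free energy (low modes after Grimme, 1 M), above the separated molecules.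

A chemist then asks what the choice of method does. In the calculation, on the geometries optimised at B3LYP-D3(BJ)/def2-SVP, the saddle point's and those of the minima on both sides, the barrier in electronic energy above the separated molecules in the gas phase comes to 9.7 kcal/mol at B3LYP-D3(BJ)/def2-SVP, 9.5 kcal/mol at PBE0-D3(BJ)/def2-SVP, 14.9 kcal/mol at ωB97X-D/6-311+G(d,p), 13.9 kcal/mol at ωB97X-D/def2-SVP and 16.4 kcal/mol at ωB97M-V/def2-TZVP. Set against the geometry's own method, from B3LYP-D3(BJ)/def2-SVP to PBE0-D3(BJ)/def2-SVP//B3LYP-D3(BJ)/def2-SVP the barrier, counted from the separated molecules, moves by 0.2 kcal/mol: the two values count as about the same; both barriers are in electronic energy in the gas phase. For the first of the other two, from B3LYP-D3(BJ)/def2-SVP to ωB97X-D/def2-SVP//B3LYP-D3(BJ)/def2-SVP the barrier, counted from the separated molecules, rises by 4.2 kcal/mol; both barriers are in electronic energy in the gas phase. For the remaining one, from B3LYP-D3(BJ)/def2-SVP to ωB97X-D/6-311+G(d,p)//B3LYP-D3(BJ)/def2-SVP the barrier, counted from the separated molecules, rises by 5.2 kcal/mol; both barriers are in electronic energy in the gas phase.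

Solvent comes last. With acetonitrile, the barrier, counted from the separated molecules, rises by 1.4 kcal/mol on the way from the gas phase into a conductor-like polarizable continuum model of acetonitrile, at B3LYP-D3(BJ)/def2-SVP, in electronic energy. Again with acetonitrile, the barrier, counted from the separated molecules, moves by 0.1 kcal/mol on the way from the gas phase into the SMD (solvation model based on density) continuum model of acetonitrile, at B3LYP-D3(BJ)/def2-SVP, in electronic energy: the two values count as about the same. With toluene, the barrier, counted from the separated molecules, moves by 0.8 kcal/mol on the way from the gas phase into a conductor-like polarizable continuum model of toluene, at B3LYP-D3(BJ)/def2-SVP, in electronic energy: the two values count as about the same. Again with toluene, the barrier, counted from the separated molecules, moves by 0.2 kcal/mol on the way from the gas phase into the SMD (solvation model based on density) continuum model of toluene, at B3LYP-D3(BJ)/def2-SVP, in electronic energy: the two values count as about the same.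

The step ends at the ring product `CC(=O)[C@@]1(C)CN=NN1c1cccc(F)c1`. The path shows a -18.2 kcal/mol reaction energy at B3LYP-D3(BJ)/def2-SVP in the gas phase, in electronic energy, between the minima at the two ends of the path. The calculation also has a -23.1 kcal/mol reaction energy at ωB97M-V/def2-TZVP//B3LYP-D3(BJ)/def2-SVP in the gas phase, in electronic energy, between the minima at the two ends of the path. Then comes a -29.5 kcal/mol reaction energy at ωB97M-V/def2-TZVP//B3LYP-D3(BJ)/def2-SVP in the gas phase, in electronic energy, between the separate, relaxed molecules of the two sides. The blind forecast of -25.0 kcal/mol for the reaction energy in electronic energy between the separate, relaxed molecules of the two sides at ωB97M-V/def2-TZVP//B3LYP-D3(BJ)/def2-SVP in the gas phase came out 4.5 kcal/mol too high.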